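Which bonds have to be made and broken in `[BH3-:6][NH3+:9].N#Cc1cccc([CH:5]=[O:7])c1>>[BH2:6][NH2:9].N#Cc1cccc([CH2:5][OH:7])c1`, and what do the two sides look like?

Two bonds form, H9-O7 and H6-C5, and two break, H9-N9 and B6-H6. The step drawn here, read from left to right, is a transfer of two hydrogens from an amine borane to a carbonyl group. The left side holds two molecules. One of them, `[BH3-:6][NH3+:9]`, is ammonia borane, in which B6 is joined to N9 by a single bond. B6 bears three hydrogens, H6 among them, and a formal negative charge. N9 bears three hydrogens, H9 among them, and a formal positive charge, and the two charges cancel within the molecule. The other, `N#Cc1cccc([CH:5]=[O:7])c1`, is a benzaldehyde with a cyano group at the meta position of its six-membered ring. Its carbonyl group holds C5, double-bonded to O7. H6 and H9 thus stand on neighbouring atoms of one molecule, and C5 and O7, the atoms that receive them, are neighbours in the other. The right side also holds two molecules. One is aminoborane, `[BH2:6][NH2:9]`, in which B6 and N9 carry no formal charge. The other is the matching benzyl alcohol, `N#Cc1cccc([CH2:5][OH:7])c1`. In it C5-O7 drops to a single bond, C5 has become a methylene carbon, and O7, which bears no hydrogen on the left side, is the oxygen of a hydroxyl group.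

Everything here is at B3LYP-D3(BJ)/def2-SVP in the gas phase, the geometries and harmonic frequencies too; a reaction energy here is the product side's energy less the reactant side's, taken between the separate, relaxed molecules of the two sides; throughout this class two molecules become two others. This step has an electronic reaction energy of -19.1 kcal/mol; with zero-point energy it stands at -17.9 kcal/mol: a correction of +1.2 kcal/mol. The correction is a change in zero-point energy, the energy that every vibration keeps even at absolute zero: the product side's less the reactant side's. Taking every class together, over 2,071 computed steps in which two molecules become two others, none larger than 23 non-hydrogen atoms, +1.2 kcal/mol is the median correction, and from -0.2 kcal/mol to +1.8 kcal/mol lie four in five; where no class is known, add 1.2 kcal/mol to the electronic reaction energy and keep a margin of 1.4 kcal/mol. A step run backwards has the opposite correction, though, so that estimate holds only for steps like those counted. The 296 steps counted for this class have their median correction at +1.7 kcal/mol, and four in five of the corrections lie between +1.1 kcal/mol and +2.2 kcal/mol; this step lies inside that range. To estimate the reaction energy with zero-point energy of a further step of this class, add 1.7 kcal/mol to its electronic reaction energy and allow 0.6 kcal/mol, as far as that range reaches from the median; the margins told here describe the correction's spread, not the reaction energy's accuracy. On this step the rule by the count of molecules gives -17.9 kcal/mol, which is the computed value to the tenth. By the class's rule the estimate is -19.1 kcal/mol plus 1.7 kcal/mol, or -17.4 kcal/mol: a gap of 0.5 kcal/mol to the computed -17.9 kcal/mol, inside that rule's margin of 0.6 kcal/mol; of the two the rule by the count of molecules lands nearer.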